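The bonds to be made and broken are named by the labels of `C[Si](C)(C)[C:1]1=[CH:2][C:3](=O)[C@@H:4]1C#N>>C[Si](C)(C)/[C:1]([CH:2]=[C:3]=O)=[CH:4]/C#N`: C3-C4 is the one bond that breaks, and no pair of atoms unbonded in the reactant becomes bonded. Alongside that break, C3-C2 rises to a double bond, C1-C4 rises to a double bond, and C2-C1 drops to a single bond. As drawn, from left to right, this step is an electrocyclic ring opening of a cyclobutenone to a vinylketene.

The reactant is a ring of four carbon atoms, with one carbon-carbon double bond and one ketone carbonyl group in the ring. C1 carries the trimethylsilyl group through its silicon atom, has no hydrogen, and is double-bonded to C2, which bears one hydrogen. C3 is the carbonyl carbon: it holds the oxygen atom and is joined to C2 and C4. C4 is the one saturated ring atom; it closes the ring back to C1 and bears one hydrogen and the cyano group. C4 is a stereocentre as drawn, and one enantiomer is shown. The bond that breaks links the carbonyl carbon to the carbon with the cyano group, while C1 stands across the ring from C3. The trimethylsilyl group, the cyano group and the carbon-oxygen bond take no part in the bond changes as drawn.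

The product is an open chain. C3 now bears the ketene oxygen and a double bond to C2, and C1 bears a new double bond to C4, with the cyano group on C4 drawn trans to the trimethylsilyl group on C1.

Geometries from B3LYP-D3(BJ)/def2-SVP; on them electronic energies in the gas phase, barriers from the minimum at the reactant end of the path. From B3LYP/def2-SVP to B3LYP-D3(BJ)/def2-SVP this step's barrier goes from 23.4 kcal/mol to 23.0 kcal/mol: by -0.4 kcal/mol. Its class, 91 steps computed alike, has a median of -0.6 kcal/mol for that change, with eight of ten from -1.0 kcal/mol to -0.3 kcal/mol: this step lies inside that span. Add the class's median to a barrier at B3LYP/def2-SVP: in eight of ten or more of these steps the sum lay within 0.4 kcal/mol of the barrier at B3LYP-D3(BJ)/def2-SVP; on a next step of the class allow for as much. Tried on this step: 22.8 kcal/mol expected, 23.0 kcal/mol found at B3LYP-D3(BJ)/def2-SVP: off by 0.2 kcal/mol, inside the allowance.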